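Question: in the step `C/[N:9]=[N+:4](\C)[N-:6]c1ccc(F)cc1.Cl[C:3]#[CH:2]>>C[N:9]1[N:4](C)[N:6](c2ccc(F)cc2)[CH:2]=[C:3]1Cl`, which atoms of the two molecules become bonded, and what sits at each of them?

The azimine `C/[N:9]=[N+:4](\C)[N-:6]c1ccc(F)cc1` is a chain of three nitrogen atoms, N9, N4 and N6. A methyl group sits on N9 at one end of the chain, a second methyl group sits on the middle atom N4, and a phenyl ring with a fluorine atom para to the nitrogen sits on N6 at the other end. The alkyne `Cl[C:3]#[CH:2]` has a chlorine atom on C3 and a hydrogen atom on C2.

The step drawn here, read from left to right, is a 1,3-dipolar cycloaddition of an azimine to an alkyne.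

As drawn, the azimine has a double bond N9-N4 and a single bond N4-N6, with a formal positive charge on N4 and a formal negative charge on N6; N9 carries no formal charge. C3-C2 is a triple bond. The two ends of the nitrogen chain meet the two alkyne carbons, and the middle atom N4 takes no new partner. Two bonds form: N9-C3 joins the N9 end of the chain to the carbon with the chlorine atom, and N6-C2 joins the aryl-bearing end to the carbon with the hydrogen atom. N9-N4 drops to a single bond and C3-C2 drops to a double bond. N4-N6 is drawn as a single bond on both sides of the arrow.

The product `C[N:9]1[C:3](Cl)=[CH:2][N:6](c2ccc(F)cc2)[N:4]1C` holds a new five-membered ring of the atoms N9, N4, N6, C2 and C3, and it carries no formal charges. Each of the three ring nitrogen atoms now has three single bonds and keeps its methyl or aryl group, C3 keeps its chlorine atom and C2 keeps its hydrogen atom.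

Electronic energies in the gas phase, barriers from the separated molecules; both levels on geometries from B3LYP-D3(BJ)/def2-SVP.

The barrier of this step: 17.1 kcal/mol at M06-2X/def2-TZVP; 15.7 kcal/mol at ωB97M-V/def2-TZVP; the move, -1.4 kcal/mol.

Among the 255 steps of its class computed alike the median move is -0.9 kcal/mol; between -1.7 kcal/mol and -0.2 kcal/mol lie eight of ten: this step lies inside that span.

The barrier at M06-2X/def2-TZVP with the class's median added came within 0.8 kcal/mol of the barrier at ωB97M-V/def2-TZVP in eight of ten or more of these steps: allow for as much on a next step of the class.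

For this step the sum is 16.2 kcal/mol and the barrier at ωB97M-V/def2-TZVP 15.7 kcal/mol: 0.5 kcal/mol apart, within the allowance.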